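At the reactant end of the path there are two separate molecules, and every bond is still as drawn on the left of this reaction: `COC(=O)[N:1]=[N+:8]=[N-:4].COC(OC)[C:5]#[C:2]C>>COC(=O)[n:1]1[n:8][n:4][c:2](C)[c:5]1C(OC)OC`.

The left-hand molecule is an azide, a chain of three nitrogen atoms that runs N1, N8, N4. N8 in the middle carries the formal positive charge and N4 at the open end the formal negative charge. N1 at the other end bears the ester group, a carbonyl carbon with a methoxy group on it. The other molecule is an alkyne, with C5 and C2 joined by the triple bond. C5 bears the dimethoxymethyl group and C2 bears a methyl group, and neither carries a hydrogen.

The product drawn on the right holds a five-membered ring. Its ring atoms are N1, N8, N4, C2 and C5. Two bonds form to close it: N1-C5 and N4-C2. The drawing shows no bond that breaks. C5 and C2 stay bonded to each other, and so do N1 and N8, and N8 and N4. The ester group stays on N1, the dimethoxymethyl group on C5 and the methyl group on C2. As drawn, from left to right, this step is a 1,3-dipolar cycloaddition of an azide to an alkyne.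

The atoms to look at are the two pairs that have to join, N1 with C5 and N4 with C2. Here the level is B3LYP-D3(BJ)/def2-SVP in the gas phase, energies are told in electronic energy and a barrier is measured from the complex of the two partners, save where something else is named. Bond orders are Wiberg bond orders in the IAO basis. Where do these four atoms stand at the start of the stretch in which the bonds change? The point at 1% of the stretch of the path in which the bonds change has an electronic energy at B3LYP-D3(BJ)/def2-SVP in the gas phase of 16.1 kcal/mol above the complex of the two partners, with 2.47 Å for N1-C5 (bond order 0.07), 2.53 Å for N4-C2 (0.07).

Where does the transition state lie? The transition state comes at 31% of the stretch of the path in which the bonds change.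

How far have the two forming bonds come at that point? Early or late is judged here by the bond orders: on average the two forming bonds have come 23% of their way at the transition state (early under 40%, late over 60%), which makes it early; the place on the way, in per cent of the stretch, is a second measure.

How high is the barrier there? The path has a barrier that comes to 23.0 kcal/mol in electronic energy above the complex of the two partners at B3LYP-D3(BJ)/def2-SVP in the gas phase. Beside it stands a barrier that comes to 27.5 kcal/mol in electronic energy above the complex of the two partners at ωB97M-V/def2-TZVP//B3LYP-D3(BJ)/def2-SVP in the gas phase. The path runs in one stage.

What do N1-C5 and N4-C2 show further along the stretch? The point at 49% of the stretch of the path in which the bonds change has an electronic energy at B3LYP-D3(BJ)/def2-SVP in the gas phase of 18.6 kcal/mol above the complex of the two partners, with 2.03 Å for N1-C5 (bond order 0.47), 1.92 Å for N4-C2 (0.58). From the point at 49% of that stretch the energy has 75.4 kcal/mol yet to fall to the minimum at the product end of the path. The step has a reaction energy that comes to -56.8 kcal/mol in electronic energy between the minima at the two ends of the path at B3LYP-D3(BJ)/def2-SVP in the gas phase.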